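`C[C:5](=[O:6])/[CH:1]=[CH:8]\[O:9][C:2](=O)C(F)F`

Student: When the hydrogen on C2 gives way to a difluoromethyl group, what happens to the barrier for carrying that carbon from O9 over to O6?

Tutor: Let us begin with the structures and read them slowly. The difluoromethyl member is `C[C:5](=[O:6])/[CH:1]=[CH:8]\[O:9][C:2](=O)C(F)F>>C/[C:5]([O:6][C:2](=O)C(F)F)=[CH:1]/[CH:8]=[O:9]`, and the hydrogen member is `C[C:5](=[O:6])/[CH:1]=[CH:8]\[O:9][CH:2]=O>>C/[C:5]([O:6][CH:2]=O)=[CH:1]/[CH:8]=[O:9]`. In both, C2 starts out bonded to O9, the oxygen on C8, while O6 is the carbonyl oxygen on C5. Across the arrow, O6-C2 forms and O9-C2 breaks, so C2 passes from one oxygen to the other. Along the chain, C5-C1 rises to a double bond, C8-O9 rises to a double bond, O6-C5 drops to a single bond and C1-C8 drops to a single bond.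

Now look at where the change sits. The two members differ in the group on C2, and C2 is the very atom that gains one bond and loses another. The change therefore stands directly on a reacting atom. That leaves several open questions. How high is the barrier in each member? How long are the two bonds at C2 at each transition state? How far has each one come? And where does the step end?

Let us take the barrier. Unless something else is named, an energy here is an electronic energy at ωB97M-V/def2-TZVP on geometries from B3LYP-D3(BJ)/def2-SVP in the gas phase, and a barrier is counted from the reactant at its lowest located minimum. From the hydrogen member to the difluoromethyl member the barrier in electronic energy above the reactant at its lowest located minimum at ωB97M-V/def2-TZVP//B3LYP-D3(BJ)/def2-SVP in the gas phase goes down by 3.2 kcal/mol, from 15.9 kcal/mol to 12.7 kcal/mol.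

Now look at each transition state in turn. The new bond O6-C2 is the one to measure at the outset: how long is it in each member? O6-C2 at the transition state of the hydrogen member, 1.71 Å, is longer than that bond at the transition state of the difluoromethyl member, 1.67 Å.

Then comes O9-C2, the bond being given up, along with the progress of both bonds. For talk of progress along a bond, bond orders are Wiberg bond orders in the IAO basis, at B3LYP-D3(BJ)/def2-SVP. The two members are about the same in the O9-C2 distance, the share of its change in bond order that O6-C2 has made and the share of its change in bond order that O9-C2 has made, all at the transition state.

Within one member, how do the two bonds at C2 stand against each other? O6-C2 at the transition state of the hydrogen member, 1.71 Å, and O9-C2, 1.70 Å, are about the same. Turning to the other member, O6-C2 at the transition state of the difluoromethyl member, 1.67 Å, and O9-C2, 1.68 Å, are about the same.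

And where does the saddle point sit on the path between the two ends? The transition state is central in both members.

The step ends at `C/[C:5](=[CH:1]/[CH:8]=[O:9])[O:6][C:2](=O)C(F)F` for the difluoromethyl member and at `C/[C:5](=[CH:1]/[CH:8]=[O:9])[O:6][CH:2]=O` for the hydrogen member, each with C2 now bonded to O6. How do the two ends compare in energy? The reaction energy in electronic energy between the separate, relaxed molecules of the two sides at ωB97M-V/def2-TZVP//B3LYP-D3(BJ)/def2-SVP in the gas phase for the hydrogen member, 2.7 kcal/mol, is higher than that for the difluoromethyl member, 1.0 kcal/mol.

Then comes the barrier once again, with the geometry's own method: the barrier in electronic energy above the reactant at its lowest located minimum at B3LYP-D3(BJ)/def2-SVP in the gas phase for the difluoromethyl member, 11.4 kcal/mol, is lower than that for the hydrogen member, 14.5 kcal/mol.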